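Notes to self on the insertion of ethene into a tricarbonyl chain. Start with what is drawn. One partner is `[CH2:7]=[CH2:8]`, two methylene ends, C7 and C8, joined by a double bond and carrying nothing else. The other partner is `NC(=O)[C:6](=O)[CH:1]=O`. In it C1 is the aldehyde carbon, bearing one hydrogen and a carbonyl oxygen. C6 is the ketone carbon next door, with its own carbonyl oxygen, and on its other side hangs the primary amide group. The product is `NC(=O)[C:6](=O)[CH2:8][CH2:7][CH:1]=O`, where the two methylene carbons stand between C6 and C1.

The bookkeeping of bonds is short. C8-C6 forms. C7-C1 forms. C6-C1 breaks. C8-C7 drops to a single bond. The four reacting atoms make a ring of four at the transition state.

What would one expect from the structures alone? The forecaster reasoned that a four-centre exchange of this kind should run unevenly and should be costly. It thought that the aldehyde carbon would be the place where the alkene attacks, giving a first stage of attack. A second stage was expected in which the acyl group on C6 would migrate from C1 over to C8. The forecaster pictured that migration as a bridged shift, so it expected the breaking of C6-C1 and the making of C8-C6 to go together. The forecaster assumed a single saddle point that should sit in the middle of the path, central, and that the path would run in two stages through it. The forecaster argued that the alkene would be a weak attacker and that inserting it into a carbon-carbon bond should cost more than an ordinary cycloaddition would.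

Now the path itself, from the reactant end. Conventions before anything else: what follows is electronic energy at B3LYP-D3(BJ)/def2-SVP in the gas phase wherever nothing else is named, with each barrier counted from the complex of the two partners. Also, bond orders are Wiberg bond orders in the IAO basis and charges are IAO charges.

The thing to look at near the start of the stretch is which of the two methylene ends stands closer to its carbonyl carbon, and what the old bond between the carbonyl carbons looks like there. In the calculation, at 25% of the stretch of the path in which the bonds change the electronic energy at B3LYP-D3(BJ)/def2-SVP in the gas phase is 36.1 kcal/mol above the complex of the two partners, with C8-C6 at 1.92 Å (bond order 0.36), C7-C1 at 2.36 Å (0.05), C6-C1 at 1.59 Å (0.84).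

Where is the top of the climb? The saddle point stands for a barrier of 45.5 kcal/mol in electronic energy above the complex of the two partners at B3LYP-D3(BJ)/def2-SVP in the gas phase. A single-point check on the same geometry yields a barrier of 47.8 kcal/mol in electronic energy above the complex of the two partners at ωB97M-V/def2-TZVP//B3LYP-D3(BJ)/def2-SVP in the gas phase. On the height, the blind forecast of 50.0 kcal/mol for the barrier in electronic energy above the complex of the two partners at B3LYP-D3(BJ)/def2-SVP in the gas phase came out 4.5 kcal/mol too high. Regarding its place on the path, the blind forecast that the transition state would be central does not hold: judged by how far the bond changes have come, the transition state is early.

Next question for these notes: what is the sequence of the bond changes around C6? The forecast that the two bonds would change together along the path does not hold: along the path C8-C6 changes before C6-C1. For the two new bonds, along the path C8-C6 changes before C7-C1. So the forecast that the alkene would attack the aldehyde carbon first does not hold.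

Beyond the saddle point the thing to watch is C7 and C1, and what remains between C6 and C1. Further on toward the product, at 73% of the stretch of the path in which the bonds change the electronic energy at B3LYP-D3(BJ)/def2-SVP in the gas phase is 16.8 kcal/mol above the complex of the two partners, with C8-C6 at 1.50 Å (bond order 0.96), C7-C1 at 1.99 Å (0.68), C6-C1 at 2.15 Å (0.13).

Last item, the overall form of the path: the blind forecast that the path would run in two stages does not hold: the path has a single stage.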